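Which bonds change in the step `C[CH:1]=[CH2:9].N#C[CH:7](N)[NH2:3]>>[H]/[N:3]=[C:7](/N)C#N.C[CH2:1][CH3:9]`, and what barrier does the calculation give for it? In the drawing, C7 of `N#C[CH:7](N)[NH2:3]` carries a cyano group, an amino group, H7 and N3, and N3 is itself an amino nitrogen bearing H3 and a second hydrogen. The partner `[CH2:9]=[CH:1]C` is propene: C1 bears a methyl group and one hydrogen, and C9 is the methylene end of the double bond. Two carbon-hydrogen bonds form, a carbon-hydrogen bond breaks, a hydrogen-nitrogen bond breaks, a carbon-nitrogen single bond becomes a double bond and a carbon-carbon double bond becomes a single bond: this step and the other members of its class, steps that start from two molecules, taken from a public data set and computed anew, share this pattern of bonds. For the class it counts which bonds change and which of them share an atom, nothing else in the molecules; no member has more than 10 non-hydrogen atoms. Two hydrogens pass between the molecules. H7 leaves C7 for C1: H7-C7 breaks and C1-H7 forms. H3 leaves N3 for C9: H3-N3 breaks and C9-H3 forms. C7 and N3 are neighbours in one molecule and C1 and C9 are neighbours in the other, so each molecule gives or takes its hydrogens on two adjacent atoms. C7-N3 rises to a double bond and C1-C9 drops to a single bond in the same step. At the saddle point the reacting atoms form a ring of six atoms, running C1, H7, C7, N3, H3, C9 and back to C1. In the products, N3 now bears one hydrogen and a double bond to C7, which also bears the amino and cyano groups, giving an imine; C1 now bears the former H7, and C9 bears the former H3, giving propane. Gas phase, electronic energies, barriers from the separated molecules; the geometries come from B3LYP-D3(BJ)/def2-SVP. -5.9 kcal/mol: by so much this step's barrier moves from B3LYP/def2-SVP, 34.3 kcal/mol, to B3LYP-D3(BJ)/def2-SVP, 28.4 kcal/mol. The 62 steps of its class computed alike show -5.6 kcal/mol in the median for that change, eight of ten between -6.9 kcal/mol and -4.6 kcal/mol: this step lies inside that span. For a next step computed alike expect the barrier at B3LYP-D3(BJ)/def2-SVP within 1.3 kcal/mol of its barrier at B3LYP/def2-SVP plus the class's median: in the class itself that held for eight of ten or more of the steps. Taken as it is, this step's barrier at B3LYP/def2-SVP misses the one at B3LYP-D3(BJ)/def2-SVP by 5.9 kcal/mol; adding the median gives 28.7 kcal/mol and leaves 0.3 kcal/mol: within the allowance. This step is itself among the 62 steps counted. With the geometries unchanged, a better level, ωB97M-V/def2-TZVP, gives this step a barrier of 42.0 kcal/mol.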